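`[CH:1]#[N+:7][NH-:4].CC(=O)c1ccc([C:6]#[CH:2])cc1>>CC(=O)c1ccc(-[c:6]2[cH:1][n:7][nH:4][cH:2]2)cc1`

`[CH:1]#[N+:7][NH-:4].Fc1c(F)c(F)c([C:6]#[CH:2])c(F)c1F>>Fc1c(F)c(F)c(-[c:6]2[cH:1][n:7][nH:4][cH:2]2)c(F)c1F`

Each of the two reactions drawn here, read from left to right, is a 1,3-dipolar cycloaddition of a nitrile imine to an alkyne.

The single change between the two structures is the group on C6: a 4-acetylphenyl ring in the 4-acetylphenyl member, a pentafluorophenyl ring in the pentafluorophenyl member. Everything else in the drawing is shared. The nitrile imine is the same small molecule in both: a chain of three atoms, with C1 carrying one hydrogen and triple-bonded to N7, which bears the formal plus charge, and N7 joined to N4, which carries one hydrogen and the formal minus charge. The partner is a terminal alkyne, C6 triple-bonded to C2, with one hydrogen on C2 and the aryl ring on C6. In the 4-acetylphenyl member, that ring is a benzene ring with an acetyl group on the carbon opposite the alkyne. In the pentafluorophenyl member, all five remaining ring carbons carry fluorine.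

Two bonds form in both members: C1-C6 joins the carbon end of the nitrile imine to the alkyne carbon bearing the aryl ring, and N4-C2 joins its nitrogen end to the terminal alkyne carbon. No bond breaks. C1-N7 and C6-C2, drawn triple on the left, end up as ring bonds. The five reacting atoms close a ring: C6, C1, N7, N4, C2. The changed group stands directly on C6, an atom that gains a bond. The acetyl group and the fluorines stand on the aryl ring beyond it. Each product is a pyrazole with hydrogen on N4 and the aryl ring on C6, the atom flanked by C1 and C2.

Every barrier below is an electronic energy at B3LYP-D3(BJ)/def2-SVP; gaps of 1.0 kcal/mol or less are left uncalled; both members' barriers are counted from the separated molecules; the geometries come from the gas phase for both media.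

In the gas phase the barrier is 6.8 kcal/mol for the 4-acetylphenyl member and 5.2 kcal/mol for the pentafluorophenyl member; between the two lies a gap of 1.6 kcal/mol, the pentafluorophenyl member being the lower.

The 4-acetylphenyl member's barrier stands at 7.9 kcal/mol and the pentafluorophenyl member's at 6.4 kcal/mol in a conductor-like polarizable continuum model of toluene; between the two lies a gap of 1.5 kcal/mol, the pentafluorophenyl member being the lower.

From the gas phase to the conductor-like model of toluene the 4-acetylphenyl member's barrier moves by +1.1 kcal/mol and the pentafluorophenyl member's by +1.2 kcal/mol; the pentafluorophenyl member's barrier less the 4-acetylphenyl member's makes a gap of -1.6 kcal/mol before the change and of -1.5 kcal/mol after, a move of 0.1 kcal/mol.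

Across 107 counted pairs of 111 reactions in this class, the median size of a barrier's move is 1.2 kcal/mol, that of a gap's move 0.2 kcal/mol; 0.4 kcal/mol or less is the move of eight gaps in ten; the order that is called in the gas phase, in 50 pairs, stands in the conductor-like model of toluene in 47, is turned round in none and is too close to call in 3; the class's count takes in this pair too.

When a further pair of the class is taken up, the gap in the gas phase stands for the gap in the conductor-like model of toluene, give or take 0.4 kcal/mol in eight cases of ten; a single barrier is another matter: its median move, 1.2 kcal/mol, is at least twice the gap's, 0.2 kcal/mol; none of these numbers says how accurate the continuum model is.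

This pair's own move of the gap, 0.1 kcal/mol, lies within the 0.4 kcal/mol that covers eight cases of ten; the pair's order holds: the pentafluorophenyl member has the lower barrier in the gas phase and in the conductor-like model of toluene.

How often such an estimate holds was counted on some computed cases of the class; for further cases it may hold less often.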